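Look at `C[C:1]#[C:5]C.C[B:3](Br)[Br:4]>>C/[C:1](=[C:5](\C)[Br:4])[B:3](C)Br` and ask which bonds you have to make and break among C1, C5, B3 and Br4. The step drawn here, read from left to right, is a haloboration of an alkyne, boron and the halogen adding to one side over four centres. What stands on the left? You have two molecules. `C[C:1]#[C:5]C` is the alkyne: C1 and C5 are joined by a triple bond, and each of them carries a methyl group. `C[B:3](Br)[Br:4]` is the boron compound: B3 carries one methyl group and two bromine atoms, and Br4 is one of those bromines. What stands on the right? One molecule, `C/[C:1](=[C:5](\C)[Br:4])[B:3](C)Br`. Which bonds are new there? C1-B3 is a new bond and C5-Br4 is a new bond. Which is gone? B3-Br4 is lost. C1-C5 is drawn triple on the left and double on the right. In the drawn product, B3 and Br4 stand on the same side of C1-C5, and the two methyl groups stand on the other. A single level serves throughout, B3LYP-D3(BJ)/def2-SVP in the gas phase, for geometries and harmonic frequencies too; throughout this class two molecules become one; both reaction energies are taken between the separate, relaxed molecules of the two sides, the reactant side's energy being taken off the product side's. For this step the calculation gives a reaction energy of -17.0 kcal/mol in electronic energy and of -14.5 kcal/mol with zero-point energy: its correction is +2.5 kcal/mol. The correction is a change in zero-point energy, the energy that every vibration keeps even at absolute zero: one molecule made from two has more vibrations than the two had together. Leaving the class aside and counting all 22,029 computed steps in which two molecules become one, none larger than 28 non-hydrogen atoms, +4.5 kcal/mol is the median correction, and from +3.4 kcal/mol to +5.6 kcal/mol lie four in five; for a step whose class is not counted, that gives: electronic reaction energy plus 4.5 kcal/mol, margin 1.1 kcal/mol. That count is mostly of cycloadditions, though, and a whole class of any kind can lie outside its margin. For the 62 steps counted in this class alone the correction has a median of +2.7 kcal/mol and spans +2.4 kcal/mol to +3.1 kcal/mol in four cases of five; the step told here stands inside that range. The class's rule gives a further step's reaction energy with zero-point energy as its electronic reaction energy plus 2.7 kcal/mol, give or take 0.4 kcal/mol (how far that range reaches from its median); a margin here is on the correction alone, not on the reaction energy's own accuracy. Here the rule by the count of molecules yields -12.5 kcal/mol and the calculation -14.5 kcal/mol: a gap of 2.0 kcal/mol, outside that rule's margin of 1.1 kcal/mol. The class's rule on this step: -17.0 kcal/mol plus 2.7 kcal/mol gives -14.3 kcal/mol, 0.2 kcal/mol from the computed -14.5 kcal/mol, inside the class's margin of 0.4 kcal/mol; the nearer estimate is the class's.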